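The methoxy member: `CO[C@@H:5]1[CH2:2][C:6](C(F)(F)F)=[N:3]1>>CO/[CH:5]=[N:3]\[C:6](C(F)(F)F)=[CH2:2]`. The 3-(trifluoromethyl)phenyl member: `FC(F)(F)c1cccc([C@@H:5]2[N:3]=[C:6](C(F)(F)F)[CH2:2]2)c1>>FC(F)(F)c1cccc(/[CH:5]=[N:3]\[C:6](C(F)(F)F)=[CH2:2])c1`. The pair shown is made of two reactions of a single class: from left to right as drawn, a four-electron ring opening of a 1-azetine each time.

Both reactions share one core. On the left-hand side stands a four-membered ring of C2, C5, N3 and C6: C6 carries a trifluoromethyl group and is joined to N3 by a double bond, C2 is a methylene group between C5 and C6, and C5 carries one hydrogen and the group that varies. On the right-hand side stands an open chain in which the same four atoms run in the sequence C5, N3, C6, C2, with C2 as a terminal methylene group. C2-C5 breaks, and the four-membered ring is lost with it; no new pair of atoms is joined. C2-C6 rises to a double bond, N3-C5 rises to a double bond, and C6-N3 drops to a single bond. The one group changed is the substituent on C5. In the methoxy member it is a methoxy group, bonded to C5 through its oxygen. In the 3-(trifluoromethyl)phenyl member it is a benzene ring bonded to C5 through one ring carbon, and a second trifluoromethyl group stands on that benzene ring, meta to the point of attachment. C5 is an atom whose bonds change, so on each side the group sits directly on a reacting atom: on the left on a ring atom bonded to C2 and N3, on the right on the chain end doubly bonded to N3.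

Reactants and products keep their gas-phase structures, and the solvent model is applied to these in a single-point calculation; neither the kind of energy nor the level changes: each number is an electronic reaction energy at B3LYP-D3(BJ)/def2-SVP; which member has the lower, that is the more negative, reaction energy is said only for differences above 1.0 kcal/mol; for both members the reaction energy is taken between the reactant and the product, each at its lowest located minimum, right-hand side less left-hand side.

The methoxy member has a reaction energy of -15.2 kcal/mol in the gas phase, the 3-(trifluoromethyl)phenyl member one of -9.0 kcal/mol, so that the methoxy member lies 6.2 kcal/mol lower.

In a conductor-like polarizable continuum model of toluene, -14.8 kcal/mol is computed as the reaction energy of the methoxy member, -8.5 kcal/mol as that of the 3-(trifluoromethyl)phenyl member, so that the methoxy member lies 6.3 kcal/mol lower.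

On paper, the 3-(trifluoromethyl)phenyl member's reaction forwards and the methoxy member's backwards add up to an exchange, whose energy is the 3-(trifluoromethyl)phenyl member's reaction energy less the methoxy member's.

Putting the conductor-like model of toluene in place of the gas phase shifts the methoxy member's reaction energy by +0.4 kcal/mol and the 3-(trifluoromethyl)phenyl member's by +0.5 kcal/mol: the difference goes from +6.2 kcal/mol to +6.3 kcal/mol, a change of 0.1 kcal/mol.

Within the class (313 counted pairs from 264 reactions), 0.2 kcal/mol is the median size of a difference's change, 0.5 kcal/mol that of a reaction energy's shift; in eight pairs out of ten the change is 0.5 kcal/mol or less; a lower member is named in the gas phase in 232 pairs; in the conductor-like model of toluene that member stays lower in 225, gives way in none, and the call is too close in 7; this pair was itself counted.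

If a further pair from the class is to be judged, the difference in the conductor-like model of toluene can be put equal to the one in the gas phase, a rule that is off by 0.5 kcal/mol or less eight times out of ten; in 225 of the 232 ranked pairs the lower member stays the same; one reaction energy alone shifts by 0.5 kcal/mol in the median, at least double the 0.2 kcal/mol of a difference; the 0.5 kcal/mol reflects how the differences scatter, not how accurate the continuum model is.

This pair's own difference changes by 0.1 kcal/mol between the two settings, within the rule's 0.5 kcal/mol; in the gas phase as in the conductor-like model of toluene, the lower reaction energy belongs to the methoxy member.

How often such an estimate holds was counted on some computed cases of the class; for further cases it may hold less often.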